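`c1(c2c[cH:1][n:8](-[c:9]3[cH:3]cc(NC(c4cc(C(F)(F)F)ccc4)=O)c[c:7]3[CH3:6])[c:4]2[cH:10]cn1)NC(c1ccccc1)=O`

This molecule has a fused bicycle, in which a five-membered ring shares an edge with a six-membered ring holding a ring nitrogen, and a benzene ring, and the single bond N8-C9 joins the two. Each part also carries an amide arm: the six-membered ring bears a benzoyl amide, and the benzene ring, opposite C9, bears an amide leading to a further ring with a trifluoromethyl group.

`c1(c2c[cH:1][n:8](-[c:9]3[cH:3]cc(NC(c4cc(C(F)(F)F)ccc4)=O)c[c:7]3[CH3:6])[c:4]2[cH:10]cn1)NC(c1ccccc1)=O`

You asked what it costs to move about N8-C9, the moving part here. The motion is a biaryl-type turn through the plane. Around N8-C9, C4 belongs to a fused ring, C1 bears a hydrogen, C7 bears a methyl group and C3 bears a hydrogen. The neural network potential OrbMol v2 yielded both geometries and energies.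

Working from the drawing alone, the forecaster took the flat form with the methyl on C7 pointing at H1 on C1, and H3 on C3 pointing at the peri hydrogen H10, as the easier of the two, reasoning that the five-membered ring splayed its C1 hydrogen outward and gave the methyl extra room. The opposite flat form, the forecaster judged, pushed the methyl into H10 and cost far more. Even in the easier form both contacts counted, with the methyl against H1 as the larger clash and H3 against H10 as a smaller one, though the rings could bend apart and open the exocyclic angles to relieve part of the strain. Conjugation across a bond from nitrogen to an aryl ring seemed weak to the forecaster, offering the flat form little electronic reward. The minimum was therefore pictured as strongly twisted yet short of perpendicular, with the single methyl pushing the rings well past the angle expected without it and some residual overlap holding them back. The barrier was judged moderate, since the relaxed flat form carried two relieved contacts. The distant amide groups were set aside as bystanders.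

Take the geometry first. The angle between the two ring planes is about 75° before the turn, 2° in the transition state and about 80° after the turn. The forecast of 66° for the twist at the start was about 9° too narrow.

Now look inside the saddle point. At the saddle point C4 faces C3 and C1 faces C7. At the saddle point the dihedral angle C4-N8-C9-C7 comes to 177°. Read the next pair of contacts together, one on each side of the moving bond. At the transition state, where C4 meets C3, H10···H3 is down to 1.65 Å. Where C1 passes C7, the nearest approach is H1···H6 at 1.92 Å. Judged by these distances, the guess that the methyl against H1 would be the larger clash did not hold, as H10···H3 is the tighter contact. The bond itself and an angle at the nitrogen come next. N8-C9 runs from 1.42 Å before the turn to 1.43 Å at the transition state and to 1.42 Å after the turn. The angle C1-N8-C9 goes from 126° through 124° in the transition state to 126°. One note belongs beside these geometries. The potential approximates ωB97M-V/def2-TZVPD.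

Now to your question. Gas-phase electronic energy is meant, measured from the starting form. Your answer is a 15.1 kcal/mol barrier. The path was followed from one initial conformer. The guess for the barrier, 6.0 kcal/mol, came out 9.1 kcal/mol too low. The end lies at 0.1 kcal/mol against the start, which counts as level. The benzene ring has a second way around. The passage with C4 facing C7 was not computed.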